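Let us put the acetyl member on the board: `C/[N+:6]([CH2-:3])=[CH:9]\[C:7](C)=O.Cl[C:2]#[CH:1]>>C[N:6]1[CH2:3][CH:1]=[C:2](Cl)[C@@H:9]1[C:7](C)=O`. The dipole is `C/[N+:6]([CH2-:3])=[CH:9]\[C:7](C)=O`. As drawn, C3 is a methylene end with the negative charge, and N6 carries the positive charge and a methyl group. N6 is double-bonded to C9, and C9 holds the acetyl group through C7. The alkyne `[CH:1]#[C:2]Cl` has chlorine on C2 and hydrogen on C1. Two bonds form, C9-C2 and C3-C1, and they close a five-membered ring that contains N6.

Now we make our one change. The 4-nitrophenyl group replaces the acetyl group, which gives the dipole `[CH2-:3]/[N+:6](C)=[CH:9]/c1ccc([N+](=O)[O-])cc1`, and the alkyne stays as it was. The change sits right on C9, an atom that gains a bond.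

What might we say from the drawings alone? The forecaster reasoned that the alkyne would be a poor partner and that the dipole would supply the electrons. It judged that both groups on C9 would delocalize the charge of the dipole. The acetyl group should do this directly through its carbonyl and should lose much of that stabilization as C9 bends toward C2. The 4-nitrophenyl group would act through its ring on a remote nitro group, and that should leave the dipole less stabilized at the start. The forecaster expected the acetyl dipole to be the less nucleophilic one and to pay the larger distortion cost. It concluded that the 4-nitrophenyl member would have the lower barrier, and it guessed a figure for the gap.

Before any energy appears, unless the sentence names something else, read every energy as electronic energy at ωB97M-V/def2-TZVP on geometries from B3LYP-D3(BJ)/def2-SVP in the gas phase and every barrier as measured from the separated molecules. The blind forecast that the 4-nitrophenyl member would have the lower barrier holds: the barrier in electronic energy above the separated molecules at ωB97M-V/def2-TZVP//B3LYP-D3(BJ)/def2-SVP in the gas phase for the acetyl member, 4.5 kcal/mol, is higher than that for the 4-nitrophenyl member, 0.2 kcal/mol. On the size of the gap, the blind forecast of 2.0 kcal/mol for the gap by which the 4-nitrophenyl member would lie below the other, both barriers taken in electronic energy above the separated molecules at ωB97M-V/def2-TZVP//B3LYP-D3(BJ)/def2-SVP in the gas phase, came out 2.3 kcal/mol too small. Stepping from one member to the other, the barrier in electronic energy above the separated molecules at ωB97M-V/def2-TZVP//B3LYP-D3(BJ)/def2-SVP in the gas phase of the 4-nitrophenyl member lies 4.3 kcal/mol below that of the acetyl member.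

Let us now look at each transition state and ask how far each new bond has come. We need bond orders and charges for this, and bond orders are Wiberg bond orders in the IAO basis and charges are IAO charges, at B3LYP-D3(BJ)/def2-SVP. We take C9-C2 at the atom that carries the change, and beside it C3-C1 at the methylene end. C3-C1 and C9-C2 are about equally far along at the transition state of the acetyl member, and C3-C1 and C9-C2 are about equally far along at the transition state of the 4-nitrophenyl member. Setting the two members side by side, the two members are about the same in the share of its change in bond order that C9-C2 has made, the share of its change in bond order that C3-C1 has made, the charge on C2 and the charge on C1, all at the transition state. On the path as a whole, the transition state is early in both members.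

Where do the two members part? On the atom that bears the group, the charge on C9 at the transition state of the acetyl member, -0.19 e, is more negative than that at the transition state of the 4-nitrophenyl member, -0.13 e. At the methylene end, the charge on C3 at the transition state of the 4-nitrophenyl member, -0.25 e, is more negative than that at the transition state of the acetyl member, -0.22 e.

And where does the step end? The calculation carries both members through to the ring, where the reaction energy in electronic energy between the separate, relaxed molecules of the two sides at ωB97M-V/def2-TZVP//B3LYP-D3(BJ)/def2-SVP in the gas phase for the 4-nitrophenyl member, -94.5 kcal/mol, is lower than that for the acetyl member, -80.2 kcal/mol. It also has a second pair of barriers for us to put on the board: the barrier in electronic energy above the separated molecules at B3LYP-D3(BJ)/def2-SVP in the gas phase for the 4-nitrophenyl member, -1.6 kcal/mol, is lower than that for the acetyl member, 1.1 kcal/mol.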